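Start from the drawing of this four-membered ring ketone: `CC(C)(C)[C@@:6]1(C)[C:9](C)=[CH:3][C:5]1=O`. C5 is the carbonyl carbon, with the oxygen on it. Its two ring neighbours are C3, which bears a hydrogen, and C6. C6 has four carbon neighbours: a methyl group, a tert-butyl group, C9 and C5. C9 carries a methyl group and is doubly bonded to C3.

The bond to watch is C5-C6, the ring bond between the carbonyl carbon and that fully substituted centre. C5-C6 breaks and the ring opens. The drawn bonds shift along the chain: C5-C3 rises to a double bond, C3-C9 drops to a single bond, C9-C6 rises to a double bond. C5 then holds two double bonds, one to C3 and one to its oxygen.

The fork lies at the new double bond. C6 brings its methyl and tert-butyl groups to it, C9 brings its methyl group and the chain through C3, and two arrangements exist about it. The same bond breaks on both paths, and they go by the name of the alkene they make. The Z-alkene path is `CC(C)(C)[C@@:6]1(C)[C:9](C)=[CH:3][C:5]1=O>>CC(C)(C)/[C:6](C)=[C:9](/C)[CH:3]=[C:5]=O`. The E-alkene path is `CC(C)(C)[C@@:6]1(C)[C:9](C)=[CH:3][C:5]1=O>>CC(C)(C)/[C:6](C)=[C:9](\C)[CH:3]=[C:5]=O`.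

Open points, one at a time. How far has C5-C6 stretched at each transition state, and how much of its bond order has gone? How high does each barrier stand? Does one arrangement separate from the other at all?

Bond orders are Wiberg bond orders in the IAO basis, at B3LYP-D3(BJ)/def2-SVP. On the Z-alkene path, the optimised structure has C5-C6 at 2.19 Å at the Z-alkene transition state, and C5-C6 has made 62% of its change in bond order. The E-alkene path comes to C5-C6 at 2.15 Å at the E-alkene transition state, and C5-C6 has made 61% of its change in bond order.

Now the heights. Unless something else is named, an energy here is an electronic energy at ωB97M-V/def2-TZVP on geometries from B3LYP-D3(BJ)/def2-SVP in the gas phase, and a barrier is counted from the reactant at its lowest located minimum. In the calculation, the barrier in electronic energy above the reactant at its lowest located minimum at ωB97M-V/def2-TZVP//B3LYP-D3(BJ)/def2-SVP in the gas phase on the E-alkene path, 34.8 kcal/mol, and that on the Z-alkene path, 35.4 kcal/mol, are about the same. Put as a gap, the barrier in electronic energy above the reactant at its lowest located minimum at ωB97M-V/def2-TZVP//B3LYP-D3(BJ)/def2-SVP in the gas phase of the Z-alkene path and that of the E-alkene path lie 0.6 kcal/mol apart, which counts as about the same. Side by side, the E-alkene path and the Z-alkene path lie too close to name a winner.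

How do the two open chains compare with the ring? Computed, the reaction energy in electronic energy between the reactant and the product, each at its lowest located minimum at ωB97M-V/def2-TZVP//B3LYP-D3(BJ)/def2-SVP in the gas phase on the E-alkene path, 10.9 kcal/mol, and that on the Z-alkene path, 10.5 kcal/mol, are about the same.

Back to the transition states themselves. Is the bond that breaks stretched alike on the two paths? Here C5-C6 at the E-alkene transition state, 2.15 Å, is shorter than that bond at the Z-alkene transition state, 2.19 Å. And the share of bond order spent? The share of its change in bond order that C5-C6 has made at the E-alkene transition state, 61%, and that at the Z-alkene transition state, 62%, are about the same. Where do the saddle points lie along the way from ring to chain? The transition state is late in both paths.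

A last pair of barriers comes from the geometry calculation itself: the barrier in electronic energy above the reactant at its lowest located minimum at B3LYP-D3(BJ)/def2-SVP in the gas phase on the E-alkene path, 31.6 kcal/mol, and that on the Z-alkene path, 31.8 kcal/mol, are about the same.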